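`F[C:4](=[CH2:6])[CH:2]=[O:8].C1CO[CH:5]=[CH:9]C1>>F[C:4]1=[CH:2][O:8][C@H:9]2CCCO[C@H:5]2[CH2:6]1`

`Cl[C:4](=[CH2:6])[CH:2]=[O:8].C1CO[CH:5]=[CH:9]C1>>Cl[C:4]1=[CH:2][O:8][C@@H:9]2CCCO[C@@H:5]2[CH2:6]1`

As drawn, from left to right, either reaction is a hetero-Diels-Alder reaction of a heterodiene with an alkene.

The fluoro member and the chloro member share their alkene: dihydropyran, a six-membered ring of five carbons and one oxygen, with its double bond between C5 and C9 and the ring oxygen on C5. They also share the frame of the heterodiene, a small unsaturated aldehyde: O8 is the carbonyl oxygen on C2, C2 is joined to C4, and C4 carries the terminal methylene C6. Two new bonds, C6-C5 and O8-C9, form in each reaction. The methylene end of the heterodiene goes to the alkene carbon bearing the ring oxygen, and the carbonyl oxygen goes to the other alkene carbon. Nothing drawn as a single bond breaks. C2-O8, C6-C4 and C5-C9 each drop to a single bond, and C4-C2 rises to a double bond. The one change between the members is the halogen on C4: fluorine in the fluoro member, chlorine in the chloro member. C4 takes on no new bond partner itself, and it stands next to C6, which does. Each product is a pair of fused six-membered rings sharing the atoms C5 and C9: the original ring, and a new one built from O8, C2, C4, C6, C5 and C9. The halogen stays on C4, at the ring double bond to C2.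

Both kinds of energy rest on the geometries computed at B3LYP-D3(BJ)/def2-SVP, and the harmonic frequencies are computed there too; a gap is called only where it is larger than 1.0 kcal/mol; every barrier below is computed at B3LYP-D3(BJ)/def2-SVP in the gas phase; the two barriers have one kind of zero: the separated molecules; the free energies are for 298.15 K, each molecule taken as an ideal gas at 1 atm; the free energy, unlike the electronic energy, counts that two separate molecules give up free motion to reach one saddle point.

The fluoro member's barrier stands at 23.6 kcal/mol and the chloro member's at 20.6 kcal/mol in electronic energy; the gap is 3.0 kcal/mol, and the lower barrier is the chloro member's.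

In free energy the calculation gives 37.7 kcal/mol for the fluoro member and 35.0 kcal/mol for the chloro member: the two lie 2.7 kcal/mol apart, and the chloro member has the lower barrier.

Going from electronic energy to free energy, the barrier of the fluoro member moves by +14.1 kcal/mol, that of the chloro member by +14.4 kcal/mol; the chloro member's barrier less the fluoro member's makes a gap of -3.0 kcal/mol before the change and of -2.7 kcal/mol after, a move of 0.3 kcal/mol.

Over 110 counted pairs, made of 138 reactions of this class, the median size of a barrier's move is 14.5 kcal/mol, that of a gap's move 0.2 kcal/mol; 0.4 kcal/mol or less holds for eight of ten gaps; of the 65 pairs whose gap is called in electronic energy, the order is kept in free energy by 64, turned round by none and too close to call for 1; the count holds this pair too.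

Turning to a further pair of the class, carry the gap over from electronic energy to free energy unchanged and allow 0.4 kcal/mol, which covers eight cases of ten; a single barrier is another matter: its median move, 14.5 kcal/mol, is at least twice the gap's, 0.2 kcal/mol; how true the harmonic treatment is lies outside these numbers.

Worked on this pair: a move of 0.3 kcal/mol, within the 0.4 kcal/mol that eight of ten keep; the pair's order holds: the chloro member has the lower barrier in electronic energy and in free energy.

How often such an estimate holds was counted on some computed cases of the class; for further cases it may hold less often.

Each member's transition state is the endo one; the exo paths are not compared here. Outside that comparison, on the same geometries, the more reliable ωB97M-V/def2-TZVP gives electronic barriers of 31.5 kcal/mol for the fluoro member and 28.4 kcal/mol for the chloro member.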